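Two bonds change in `CN(C)C(=O)C[CH2:1][N+:9]#[C-:4]>>CN(C)C(=O)C[CH2:1][C:4]#[N:9]`: C1-C4 forms and C1-N9 breaks. As drawn, from left to right, this step is a rearrangement of an isocyanide to a nitrile. Both changes meet at C1, a methylene carbon that carries two hydrogens in the reactant and in the product. On the left, C1 is bonded to N9, and N9 is joined by a triple bond to C4, the end atom of the isocyano group. As drawn, N9 bears a formal positive charge and C4 a formal negative charge, and C4 has N9 as its one neighbour. On the right, C1 is bonded to C4, and C4 is joined by a triple bond to N9, now the end atom of the cyano group. Neither C4 nor N9 bears a formal charge in the product, and N9 has C4 as its one neighbour. The triple bond between these two atoms is drawn in both structures, and their sequence along the chain is reversed. Reactant and product are isomers: every atom on the left stands on the right, and each carbon keeps its count of hydrogens. What moves is C1 with the chain that it carries, from N9 across to C4. The second neighbour of C1 is an unlabelled methylene carbon, and this carbon is bonded to a carbonyl carbon. That carbonyl carbon belongs to a dimethylamide group: it bears a double-bonded oxygen and a nitrogen with two methyl groups. This amide nitrogen is a separate atom from N9 and takes part in neither listed bond change. Around the reacting atoms, then, C1 bears two hydrogens and the methylene carbon, while C4 and N9 carry no groups of their own. The carbonyl carbon stands two bonds from C1, in the isocyanide and in the nitrile alike. How far a bond has come means the share that it has made of its change in Wiberg bond order between the path's two ends; energies are electronic, at B3LYP-D3(BJ)/def2-SVP, in the gas phase, counted from the minimum at the reactant end of the path. The step has a barrier of 43.6 kcal/mol and a reaction energy of -20.2 kcal/mol. The saddle point in numbers: C1-C4 1.80 Å (bond order 0.55) and C1-N9 1.86 Å (bond order 0.45). 54%: so far, on the mean, the two forming and breaking bonds have come at the saddle point; over 195 steps of the class, computed alike, the median is 61%, and the middle eight tenths run from 53% to 62%: this step lies at the lower edge of that span, within a point of its end. Beside two other classes computed alike, from the most downhill on, each with its median reaction energy and the median of how far the bonds have come at its saddle points: 196 steps of the kind a retro-Diels-Alder loss of dinitrogen from the bicyclic adduct of an azine and an alkene: -35.2 kcal/mol, 39%; this step's own class, 195 steps: -19.3 kcal/mol, 61%; 71 steps of the kind a 1,3-dipolar cycloaddition of nitrous oxide to an alkene: +0.9 kcal/mol, 42%. Within 8 points of the median of this step's class: there lie eight of ten or more of its steps, and so much a next step of the class has to allow for. At the more reliable ωB97M-V/def2-TZVP the median reaction energy for the 1,3-dipolar cycloaddition of nitrous oxide to an alkene would be about -5 kcal/mol in place of +0.9 kcal/mol, so over half of the steps counted for it are downhill, not uphill.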